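`C[C:3](=[O:6])[C:2](c1ccccn1)=[C:8]=[O:4].C[C:9]#[CH:1]>>C[c:3]1[o:6][c:9](C)[cH:1][c:8](=[O:4])[c:2]1-c1ccccn1`

`C[C:3](=[O:6])[C:2](c1ccccn1)=[C:8]=[O:4].CO[C:9]#[CH:1]>>CO[c:9]1[o:6][c:3](C)[c:2](-c2ccccn2)[c:8](=[O:4])[cH:1]1`

The two reactions drawn here belong to one class: read from left to right, each is a [4+2] cycloaddition of an alpha-oxoketene with an alkyne to a 4H-pyran-4-one.

Same in the methyl member and the methoxy member: the alpha-oxoketene. Its ketene unit runs from O4 through C8 to C2. C2 is bonded to C3, the acetyl carbon, which carries O6 and a methyl group. C2 also bears a pyridine ring, joined through the carbon next to the ring nitrogen. The partner in each case is a terminal alkyne, with C9 triple-bonded to C1 and one hydrogen on C1.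

Two bonds form, O6-C9 and C8-C1, and no bond breaks as drawn. These two bonds close a six-membered ring of O6, C3, C2, C8, C1 and C9. O6-C3 drops to a single bond, C2-C8 drops to a single bond, and C3-C2 rises to a double bond. C9-C1, a triple bond in the alkyne, ends up as a double bond of the ring.

The one group that differs sits on C9: a methyl group in the methyl member, a methoxy group, attached through its oxygen, in the methoxy member. So the change stands directly on a reacting atom, the alkyne carbon that gains the bond to O6.

The products are six-membered oxygen rings with O4 as the carbonyl oxygen on C8. In each, O6 has C3 and C9 as ring neighbours, C3 keeps its methyl group, C2 keeps the pyridine ring, and C1 keeps its hydrogen. C9 carries the methyl group in the methyl member's product and the methoxy group in the methoxy member's.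

No structure is optimised anew in the solvent model: the geometries are the gas-phase ones; a gap is called only where it is larger than 1.0 kcal/mol; a barrier means, for both members, the height above the separated molecules; every barrier below is an electronic energy at B3LYP-D3(BJ)/def2-SVP.

The methyl member comes to a barrier of 17.3 kcal/mol in the gas phase, the methoxy member to one of 8.5 kcal/mol: the methoxy member has the lower barrier, by 8.8 kcal/mol.

For the methyl member the barrier in a conductor-like polarizable continuum model of acetonitrile is 18.5 kcal/mol, for the methoxy member it is 10.5 kcal/mol; the methoxy member's is the lower by 8.0 kcal/mol.

Set against the gas phase, the conductor-like model of acetonitrile moves the methyl member's barrier by +1.2 kcal/mol and the methoxy member's by +2.0 kcal/mol; the gap between the two, counted as the methoxy member's barrier less the methyl member's, changes from -8.8 kcal/mol to -8.0 kcal/mol, by 0.8 kcal/mol.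

For the 301 pairs counted in this class, which 218 reactions make up, barriers move by 2.6 kcal/mol in the median, gaps by 0.4 kcal/mol, each taken without its sign; in eight of ten pairs the gap moves by 0.7 kcal/mol at most; of the 196 pairs whose gap is called in the gas phase, the order in the conductor-like model of acetonitrile is the same in 170, the reverse in 2 and too close to call in 24; the class's count takes in this pair too.

As for a further pair of this class, the gap in the gas phase carries over to the conductor-like model of acetonitrile as it is, within 0.7 kcal/mol in eight cases of ten; a barrier by itself moves by 2.6 kcal/mol in the median, at least twice as far as a gap (0.4 kcal/mol); none of these numbers says how accurate the continuum model is.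

Here the gap moves by 0.8 kcal/mol, which is beyond the allowance of 0.7 kcal/mol; and the order stands: the lower barrier is the methoxy member's in the gas phase and in the conductor-like model of acetonitrile.

How often such an estimate holds was counted on some computed cases of the class; for further cases it may hold less often.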